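The methyl member, `CO[C:5]1=[CH:9][C@@H:3]2[CH:8]=[CH:2][C@@:6]1(C)[O:1][C:4]2=O`, is a bridged lactone: C6 carries a methyl group and the ring oxygen O1, C5 beside it carries a methoxy group, and the bridgehead C3 bears a hydrogen and is bonded to the carbonyl carbon C4. The trifluoromethyl member, `CO[C:5]1=[CH:9][C@H:3]2[C:4](=O)[O:1][C@:6]1(C(F)(F)F)[CH:2]=[CH:8]2`, has a trifluoromethyl group on C6 in place of the methyl group and is otherwise drawn alike. The reaction is drawn as `CO[C:5]1=[CH:9][C@@H:3]2[CH:8]=[CH:2][C@@:6]1(C)[O:1][C:4]2=O>>CO[c:5]1[c:6](C)[cH:2][cH:8][cH:3][cH:9]1.O=[C:4]=[O:1]`. C3-C4 and C6-O1 break, carbon dioxide departs, and the carbocycle ends as a benzene ring bearing the methoxy group and the group from C6. The changed group sits directly on a reacting atom, at one end of C6-O1.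

The forecaster reasoned that the departing oxygen would carry electron density away and that C6 would develop partial positive character. A methyl group on C6 should help to stabilise that centre. A trifluoromethyl group should destabilise it through its inductive pull, and it should also make C6-O1 harder to stretch. The forecaster expected the methyl member to have the lower barrier, and it guessed a gap between the two.

Barriers are counted from the reactant at its lowest located minimum; unless something else is named they are given in electronic energy, in the gas phase, at ωB97M-V/def2-TZVP//B3LYP-D3(BJ)/def2-SVP. On the ordering of the two members, the blind forecast that the methyl member would have the lower barrier holds: the barrier in electronic energy above the reactant at its lowest located minimum at ωB97M-V/def2-TZVP//B3LYP-D3(BJ)/def2-SVP in the gas phase for the methyl member, 18.9 kcal/mol, is lower than that for the trifluoromethyl member, 23.0 kcal/mol. The blind forecast of 2.5 kcal/mol for the gap by which the methyl member would lie below the other, both barriers taken in electronic energy above the reactant at its lowest located minimum at ωB97M-V/def2-TZVP//B3LYP-D3(BJ)/def2-SVP in the gas phase, came out 1.6 kcal/mol too small, which counts as a hit. Read from one member to the other, the barrier in electronic energy above the reactant at its lowest located minimum at ωB97M-V/def2-TZVP//B3LYP-D3(BJ)/def2-SVP in the gas phase of the methyl member lies 4.1 kcal/mol below that of the trifluoromethyl member.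

Now the two transition states. Bond orders are Wiberg bond orders in the IAO basis, at B3LYP-D3(BJ)/def2-SVP. The methyl member shows C3-C4 at 1.72 Å and C6-O1 at 1.96 Å at the transition state of the methyl member. The trifluoromethyl member shows C3-C4 at 1.74 Å and C6-O1 at 1.93 Å at the transition state of the trifluoromethyl member. Bond by bond, C6-O1 is further along than C3-C4 at the transition state of the methyl member, and at the transition state of the trifluoromethyl member, C3-C4 is less advanced than C6-O1. The two members are about the same in the C3-C4 distance, the share of its change in bond order that C3-C4 has made and the share of its change in bond order that C6-O1 has made, all at the transition state. Along the path, the transition state is early in both members.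

For the end of the step, the reaction energy in electronic energy between the separate, relaxed molecules of the two sides at ωB97M-V/def2-TZVP//B3LYP-D3(BJ)/def2-SVP in the gas phase for the trifluoromethyl member, -45.2 kcal/mol, is lower than that for the methyl member, -40.5 kcal/mol. A second pair of barriers closes the comparison: the barrier in electronic energy above the reactant at its lowest located minimum at B3LYP-D3(BJ)/def2-SVP in the gas phase for the methyl member, 13.7 kcal/mol, is lower than that for the trifluoromethyl member, 17.2 kcal/mol.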